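A cyclopropyl group sits on the unlabelled ring carbon of the oxetane `[CH2:8]1[CH2:4][C@H](C2CC2)[O:9]1`, and that carbon, which also carries one hydrogen, is bonded to both O9 and C4. The step is drawn as `C1CC1[C@@H]1[O:9][CH2:8][CH2:4]1>>C1CC1[C@H]([O+:9]=[CH-:8])[CH3:4]`. Its class: steps of two public data sets, computed anew, in which bonds between the same elements form, break and change their order in the same pattern. The four-membered ring of the reactant holds three carbons and one oxygen. C8 is a methylene carbon bonded to O9 and C4, and H8 is one of its two hydrogens. C4 is another methylene carbon, bonded to C8 and to the carbon that bears the cyclopropyl group. Neither C8 nor C4 carries a substituent, O9 has its two ring bonds and no hydrogen, and every atom of the reactant is neutral as drawn. Four named atoms take part: C4, C8, O9 and H8. The C8-H8 bond breaks and the C4-H8 bond forms, so H8 shifts from C8 to the neighbouring C4. The C4-C8 bond breaks in the same step, and the four-membered ring opens. The C8-O9 bond rises to a double bond. The three carbons of the cyclopropyl ring carry no label, and none of their bonds changes. The product has an open chain in place of the four-membered ring: C4 is a methyl group on the carbon bearing the cyclopropyl group, O9 carries a formal positive charge, and C8 carries a formal negative charge and one hydrogen. At the saddle point three of the four named atoms form a ring, and a bond that changes lies outside it. Geometries from B3LYP-D3(BJ)/def2-SVP; on them electronic energies in the gas phase, barriers from the minimum at the reactant end of the path. From M06-2X/def2-TZVP to ωB97M-V/def2-TZVP this step's barrier goes from 87.2 kcal/mol to 86.4 kcal/mol: by -0.8 kcal/mol. Among the 223 steps of its class computed alike the median move is -0.8 kcal/mol; between -2.2 kcal/mol and -0.2 kcal/mol lie eight of ten: this step lies inside that span. What to allow for on a next step of this class computed alike: 1.4 kcal/mol around the barrier at M06-2X/def2-TZVP with the class's median added, as in eight of ten or more of these steps. For this step too the sum came within the allowance: 86.4 kcal/mol, 0.0 kcal/mol from its barrier at ωB97M-V/def2-TZVP; taken as it is, the barrier at M06-2X/def2-TZVP misses that at ωB97M-V/def2-TZVP by 0.8 kcal/mol; this step is one of the 223 steps counted.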